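`[BH3-:1][NH3+:5].C/[CH:3]=[N:7]/C>>[BH2:1][NH2:5].C[CH2:3][NH:7]C`

`[BH3-:1][NH3+:5].COC(OC)/[CH:3]=[N:7]/C>>[BH2:1][NH2:5].COC(OC)[CH2:3][NH:7]C`

One class holds both reactions shown: taken from left to right as drawn, either one is a transfer of two hydrogens from an amine borane to an imine.

One change separates the two structures: the group on C3 is methyl in the methyl member and dimethoxymethyl in the dimethoxymethyl member. Left-hand side of each reaction: two molecules, the amine borane and the imine. The amine borane has B1 bonded to N5, with H1 among the hydrogens on B1 and H5 among those on N5; formal charges stand on both atoms, minus on B1, plus on N5. The imine has the double bond C3-N7. Right-hand side of each: again two molecules. One is the neutral molecule of B1 and N5, with two hydrogens on each atom and no formal charges. The other is the amine, where C3 carries the former H1 and N7 carries the former H5. Two bonds are new, H5-N7 and H1-C3. Two are gone, H5-N5 and B1-H1. C3-N7 drops to a single bond. Note for later: the changed group sits directly on C3, an atom whose bonds change, on both sides of the arrow. In the dimethoxymethyl member its two oxygens stand two bonds away from C3.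

The reaction energies compared are electronic ones, from the single level B3LYP-D3(BJ)/def2-SVP; reactants and products keep their gas-phase structures, and the solvent model is applied to these in a single-point calculation; a difference of 1.0 kcal/mol or less is too close to call; above that, the lower reaction energy is the more negative or less positive one; one definition serves both members: right-hand side less left-hand side, taken between the separate, relaxed molecules of the two sides. In the gas phase the reaction energy of the methyl member is -26.5 kcal/mol and that of the dimethoxymethyl member -31.0 kcal/mol; the dimethoxymethyl member's reaction energy is the lower of the two, by 4.5 kcal/mol. In a conductor-like polarizable continuum model of toluene the methyl member shows a reaction energy of -20.1 kcal/mol, the dimethoxymethyl member one of -24.6 kcal/mol; the difference comes to 4.5 kcal/mol, and the lower value belongs to the dimethoxymethyl member. Run the dimethoxymethyl member's reaction forwards and the methyl member's backwards, on paper: the energy of that exchange is the dimethoxymethyl member's reaction energy less the methyl member's. The shifts from the gas phase to the conductor-like model of toluene are +6.4 kcal/mol (the methyl member) and +6.4 kcal/mol (the dimethoxymethyl member): the difference stays at -4.5 kcal/mol, the same to the tenth. From 125 reactions of this class 151 pairs were formed and counted: signs aside, the median is 6.0 kcal/mol for a reaction energy's shift and 0.3 kcal/mol for a difference's change, and 0.6 kcal/mol bounds the change in eight pairs out of ten; ranking is possible in the gas phase for 95 pairs: in the conductor-like model of toluene the ranking comes out the same in 93, opposite in none, too close to call in 2; this pair is part of that count. If the pair is a new one of this class, take the difference in the conductor-like model of toluene to be its value in the gas phase: within 0.6 kcal/mol of that value eight times out of ten; the ranking is kept in 93 of 95 ranked pairs; for a single reaction energy the median shift is 6.0 kcal/mol, two times the difference's 0.3 kcal/mol or more; agreement between the two settings is counted; the accuracy of the continuum model is a separate matter. The rule holds exactly here: the difference is the same to the tenth at both settings; and the dimethoxymethyl member keeps the lower reaction energy from the gas phase to the conductor-like model of toluene.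

How often such an estimate holds was counted on some computed cases of the class; for further cases it may hold less often.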